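The diene `[CH2:1]=[CH:3]/[CH:5]=[CH:4]/C` carries a methyl group on C4, one end of its four-carbon chain; the other end, C1, is a plain methylene. Between them stand C5 and C3. In `CN1C(=O)[CH:8]=[CH:7]C1=O` the carbons C8 and C7 share a double bond inside a five-membered ring, and each has a carbonyl group as its neighbour; the nitrogen between the two carbonyl groups bears a methyl group.

Which bonds must change to reach `C[C@@H:4]1[CH:5]=[CH:3][CH2:1][C@@H:8]2C(=O)N(C)C(=O)[C@H:7]12`? C1-C8 forms and C4-C7 forms. C1-C3 drops to a single bond, C5-C4 drops to a single bond and C8-C7 drops to a single bond, while C3-C5 rises to a double bond. The whole change reads `C/[CH:4]=[CH:5]/[CH:3]=[CH2:1].CN1C(=O)[CH:8]=[CH:7]C1=O>>CN1C(=O)[C@H:8]2[CH2:1][CH:3]=[CH:5][C@@H:4](C)[C@H:7]2C1=O`.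

What does the saddle point look like? The reacting atoms form a ring of six atoms there, and the approach is endo. This geometry, like those of the minima on both sides, was optimised at B3LYP-D3(BJ)/def2-SVP in the gas phase; every other level is a single point on those geometries.

How high is the barrier, and how does the number differ once another level is applied? A convention comes before any energy: energies are given in electronic energy at B3LYP-D3(BJ)/def2-SVP in the gas phase, unless something else is named, and a barrier is counted from the separated molecules.

What does keeping the name of the method and taking the second basis set do? The answer of the calculation is that in electronic energy in the gas phase, the change from B3LYP-D3(BJ)/def2-SVP to B3LYP-D3(BJ)/def2-TZVP//B3LYP-D3(BJ)/def2-SVP raises the barrier, counted from the separated molecules, by 4.3 kcal/mol.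

And the two levels of the next family? With the starting basis set, in electronic energy in the gas phase, the change from B3LYP-D3(BJ)/def2-SVP to PBE0-D3(BJ)/def2-SVP//B3LYP-D3(BJ)/def2-SVP lowers the barrier, counted from the separated molecules, by 1.8 kcal/mol. With the other basis set, in electronic energy in the gas phase, the change from B3LYP-D3(BJ)/def2-SVP to PBE0-D3(BJ)/def2-TZVP//B3LYP-D3(BJ)/def2-SVP raises the barrier, counted from the separated molecules, by 1.7 kcal/mol.

Two levels remain. For one of them, in electronic energy in the gas phase, the change from B3LYP-D3(BJ)/def2-SVP to ωB97M-V/def2-TZVP//B3LYP-D3(BJ)/def2-SVP raises the barrier, counted from the separated molecules, by 6.8 kcal/mol. For the other, in electronic energy in the gas phase, the change from B3LYP-D3(BJ)/def2-SVP to ωB97X-D/def2-TZVP//B3LYP-D3(BJ)/def2-SVP raises the barrier, counted from the separated molecules, by 8.5 kcal/mol.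

Where do the barriers themselves stand, in the same order of levels? Computed side by side, on the geometries optimised at B3LYP-D3(BJ)/def2-SVP, the saddle point's and those of the minima on both sides, the barrier in electronic energy above the separated molecules in the gas phase comes to 4.0 kcal/mol at B3LYP-D3(BJ)/def2-SVP, 8.3 kcal/mol at B3LYP-D3(BJ)/def2-TZVP, 2.2 kcal/mol at PBE0-D3(BJ)/def2-SVP, 5.7 kcal/mol at PBE0-D3(BJ)/def2-TZVP, 10.8 kcal/mol at ωB97M-V/def2-TZVP and 12.5 kcal/mol at ωB97X-D/def2-TZVP.

What does the product side look like at the level of the geometry? The step has a -47.1 kcal/mol reaction energy in electronic energy between the separate, relaxed molecules of the two sides at B3LYP-D3(BJ)/def2-SVP in the gas phase. The single point next in the order yields a -38.7 kcal/mol reaction energy in electronic energy between the separate, relaxed molecules of the two sides at B3LYP-D3(BJ)/def2-TZVP//B3LYP-D3(BJ)/def2-SVP in the gas phase. The following pair of levels brings a -57.1 kcal/mol reaction energy in electronic energy between the separate, relaxed molecules of the two sides at PBE0-D3(BJ)/def2-SVP//B3LYP-D3(BJ)/def2-SVP in the gas phase and then a -49.9 kcal/mol reaction energy in electronic energy between the separate, relaxed molecules of the two sides at PBE0-D3(BJ)/def2-TZVP//B3LYP-D3(BJ)/def2-SVP in the gas phase. The remaining two levels give a -48.4 kcal/mol reaction energy in electronic energy between the separate, relaxed molecules of the two sides at ωB97M-V/def2-TZVP//B3LYP-D3(BJ)/def2-SVP in the gas phase and a -47.1 kcal/mol reaction energy in electronic energy between the separate, relaxed molecules of the two sides at ωB97X-D/def2-TZVP//B3LYP-D3(BJ)/def2-SVP in the gas phase.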